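The forecaster saw the two drawn reactants, the drawn product, the list of bonds that change and the method, and it saw no calculated energy, length or bond order. The reaction is `COC(=O)[CH:5]=[N+:4]=[N-:1].CC[C:8](C)=[CH2:6]>>CC[C@@:8]1(C)[C@H:5](C(=O)OC)[N:4]=[N:1][CH2:6]1`, and partner A is `COC(=O)[CH:5]=[N+:4]=[N-:1]`, which bears N1, N4 and C5, and partner B is `[CH2:6]=[C:8](C)CC`, which bears C6 and C8. As drawn, partner A carries its ester group on C5, next to the two nitrogen atoms N4 and N1. In partner B, C8 bears a methyl and an ethyl group, and C6 is a bare methylene end. C5-C8 forms and N1-C6 forms, so a five-membered ring closes, and C8 ends as a ring carbon with four carbon neighbours. At the transition state the reacting atoms form a ring of five atoms, with the ester carbonyl group s-trans to the reacting N4-C5 double bond.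

The forecaster reasoned that this way of pairing the ends is the demanding one. It thought that the empty orbital of the nitrogen-bearing molecule is best reached at C5 (probably a mistake, as the electrophilic end of a diazo ester is the terminal nitrogen, N1) and that the filled orbital of the alkene is largest at C6. On that view, joining C5 to the substituted C8 should go against the orbital match and against the space that is available. For that reason the forecaster expected a barrier clearly above that of a well-matched addition of this kind. On the lengths, the forecaster argued that the two alkyl groups on C8 would resist a close approach. C5-C8 should then be the longer of the two new contacts, and N1-C6 should be the shorter one, in the forecaster's view, since it joins a nitrogen end to an open methylene. The forecaster judged that both forming bonds would still stand away from their final lengths and that the ring would be only partly puckered. From this the forecaster concluded that the transition state would be central.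

The geometry of the saddle point comes before any energy. For the carbon-carbon contact the optimised structure has a C5-C8 distance of 2.27 Å at the transition state, against a C5-C8 distance of 1.56 Å at the product end of the path. The blind forecast of 2.40 Å for C5-C8 at the transition state is 0.13 Å longer than the calculated value and counts as a hit. The nitrogen-carbon contact shows an N1-C6 distance of 2.14 Å and an N1-C6 distance of 1.48 Å at the product end of the path. On this second length, the blind forecast of 2.20 Å for N1-C6 at the transition state is 0.06 Å longer than the calculated value and counts as a hit.

The height of the saddle point needs a convention: barriers are counted from the separated molecules; unless something else is named they are given in electronic energy, in the gas phase, at ωB97M-V/def2-TZVP//B3LYP-D3(BJ)/def2-SVP. The calculation finds a barrier of 21.7 kcal/mol in electronic energy above the separated molecules at ωB97M-V/def2-TZVP//B3LYP-D3(BJ)/def2-SVP in the gas phase. As to that height, the blind forecast of 24.0 kcal/mol for the barrier in electronic energy above the separated molecules at ωB97M-V/def2-TZVP//B3LYP-D3(BJ)/def2-SVP in the gas phase lies 2.3 kcal/mol over the calculated value.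

What remains is how far the bonds have come at this point, and here bond orders are Wiberg bond orders in the IAO basis and charges are IAO charges, at B3LYP-D3(BJ)/def2-SVP. C5-C8 stands at 36% of its change in bond order at the transition state, and N1-C6 stands at 39% of its change in bond order. The two forming bonds have made 37% of their change in bond order on average. Regarding the place of the saddle point along the path, the blind forecast that the transition state would be central does not hold: this is an early transition state.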